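`N#CC1CCC[C:6](=[O+:7][O-:9])CCC1`

C6 is a member of an eight-membered ring, and a methylene group of that ring stands on each side of it. A cyano group sits on the ring carbon that lies three methylene groups from C6 in either direction. On C6 itself stands the short chain of O7 and O9: O7 carries the formal positive charge, O9 the formal negative one. The step as drawn is `N#CC1CCC[C:6](=[O+:7][O-:9])CCC1>>N#CC1CCC[C:6]2(CCC1)[O:7][O:9]2`.

Which bonds have to change? The end of the chain, O9, has to reach C6. C6-O9 forms in this step, and C6-O7 drops to a single bond. The product carries no formal charges, and a three-membered ring of one carbon and two oxygens hangs on the eight-membered ring.

The step drawn here, read from left to right, is a closure of a carbonyl oxide to a dioxirane.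

The saddle point and the minima on both sides were optimised at B3LYP-D3(BJ)/def2-SVP, and every other level here is a single point on those structures. How high is the barrier, and what does each of the other levels give? Unless the sentence names something else, read every energy as electronic energy at B3LYP-D3(BJ)/def2-SVP in the gas phase and every barrier as measured from the reactant at its lowest located minimum.

For this step the calculation gives a barrier of 26.9 kcal/mol above the reactant at its lowest located minimum, in electronic energy at B3LYP-D3(BJ)/def2-SVP in the gas phase. What remains when the dispersion term is left out of the energy? The first single point yields a barrier of 26.9 kcal/mol above the reactant at its lowest located minimum, in electronic energy at B3LYP/def2-SVP//B3LYP-D3(BJ)/def2-SVP in the gas phase. The second single point brings a barrier of 26.2 kcal/mol above the reactant at its lowest located minimum, in electronic energy at M06-2X/6-311+G(d,p)//B3LYP-D3(BJ)/def2-SVP in the gas phase. The third, with a basis set of its own again, comes out at a barrier of 23.9 kcal/mol above the reactant at its lowest located minimum, in electronic energy at ωB97M-V/def2-TZVP//B3LYP-D3(BJ)/def2-SVP in the gas phase.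

What separates the two ends of the step at the same levels? The structures as optimised give a reaction energy that comes to -18.0 kcal/mol between the reactant and the product, each at its lowest located minimum, in electronic energy at B3LYP-D3(BJ)/def2-SVP in the gas phase. The first single point has a reaction energy that comes to -17.6 kcal/mol between the reactant and the product, each at its lowest located minimum, in electronic energy at B3LYP/def2-SVP//B3LYP-D3(BJ)/def2-SVP in the gas phase. The second has a reaction energy that comes to -23.3 kcal/mol between the reactant and the product, each at its lowest located minimum, in electronic energy at M06-2X/6-311+G(d,p)//B3LYP-D3(BJ)/def2-SVP in the gas phase. The third has a reaction energy that comes to -22.3 kcal/mol between the reactant and the product, each at its lowest located minimum, in electronic energy at ωB97M-V/def2-TZVP//B3LYP-D3(BJ)/def2-SVP in the gas phase.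

How far does each single-point barrier stand from the value at the level of the geometry, taken in the same order? At B3LYP-D3(BJ)/def2-SVP, in electronic energy, the D3(BJ) dispersion term moves the barrier, counted from the reactant at its lowest located minimum, by 0.0 kcal/mol: the two values count as about the same. Turning to the next level, from B3LYP-D3(BJ)/def2-SVP to M06-2X/6-311+G(d,p)//B3LYP-D3(BJ)/def2-SVP the barrier, counted from the reactant at its lowest located minimum, moves by 0.7 kcal/mol: the two values count as about the same; both barriers are in electronic energy in the gas phase. And for the last of them, from B3LYP-D3(BJ)/def2-SVP to ωB97M-V/def2-TZVP//B3LYP-D3(BJ)/def2-SVP the barrier, counted from the reactant at its lowest located minimum, falls by 3.0 kcal/mol; both barriers are in electronic energy in the gas phase.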